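Question: which bonds change in `O=[C:3]1[CH2:1][CH:9]=[C:8]1c1ccccn1>>O=[C:3]=[C:8](c1ccccn1)[CH:9]=[CH2:1]`, and how high is the barrier of this step?

C3-C1 has to break, and it is the one bond lost; no bond forms between atoms that were unjoined. C3-C8 rises to a double bond. C9-C1 rises to a double bond. C8-C9 drops to a single bond.

Take the reactant. It is a cyclobutenone, a four-membered ring of C3, C1, C9 and C8. C3 is the carbonyl carbon, and its oxygen lies outside the ring. C1 is a methylene carbon joined to C3 and C9. C9 carries one hydrogen and is doubly bonded to C8. C8 carries the pyridyl group, attached through the ring carbon next to the pyridine nitrogen, and is also joined to C3. The bond that breaks is thus a ring bond between the carbonyl carbon and the methylene carbon, and cutting it leaves an open chain of four carbons in the sequence C3, C8, C9, C1.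

The product is a vinylketene. C3 stands between the oxygen and C8, doubly bonded to both, and this is the ketene unit. C8 carries the pyridyl group and C9, while C9 and C1 make up the vinyl group with its methylene end. Every atom of the reactant stays in the product and each hydrogen stays on its carbon, so this is the isomerisation of one molecule. The pyridine ring is the same on both sides. Outside that ring the drawn double bonds number two in the reactant and three in the product. The remaining question is the energy of the saddle point on this path.

Energies are electronic, at B3LYP-D3(BJ)/def2-SVP; the barrier is counted from the minimum at the reactant end of the path; each number in a solvent rests on single points at the gas-phase geometries and is set against the gas phase; 0.5 kcal/mol or less counts as about the same. For this step the calculation gives a barrier of 25.8 kcal/mol in the gas phase. The conductor-like model raises the barrier by 1.1 kcal/mol in acetonitrile and raises it by 0.6 kcal/mol in toluene. SMD raises the barrier by 1.8 kcal/mol in acetonitrile and raises it by 1.4 kcal/mol in toluene. For toluene SMD leaves the barrier 0.8 kcal/mol above the conductor-like model's, the larger of the two gaps between the models. By charge is meant the IAO charge. The labelled atoms are the methylene carbon C1, the carbonyl carbon C3, the pyridyl-bearing carbon C8 and the ring carbon C9; at them C3-C1 breaks, C3-C8 and C9-C1 rise to double bonds, and C8-C9 drops to a single bond. At the transition state the labelled atoms bear about as much charge, signs aside, as at the reactant end of the path: within 0.10 e. In every 100 of the 8,461 steps computed alike whose labelled atoms bear about as much charge, signs aside, at the transition state, within 0.10 e, acetonitrile in the conductor-like model lowers the barrier in 54, raises it in 13 and leaves it about the same in 33: this step belongs to the 13 with the higher barrier; in SMD acetonitrile raises this step's barrier.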